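`C[C@@:9]1([CH2:2]O)C[NH:5]1`

Look at the two structures with me, and begin where the forecaster began. The forecaster thought of a shift of one carbon between neighbours, with the hydroxymethyl carbon C2 as the migrating atom. You can read the frame off the drawing: `C[C@@:9]1([CH2:2]O)C[NH:5]1` is a ring of three atoms in which C9 carries a methyl group and the hydroxymethyl group, and N5 sits next to C9 in that ring. In `C[C-:9]1C[NH+:5]1[CH2:2]O` the hydroxymethyl group stands on N5. What has to happen? C9-C2 breaks and C2-N5 forms. As drawn, C9 ends with a formal negative charge and N5 with a formal positive one, and the reacting atoms C2, C9 and N5 make a ring of three atoms at the transition state.

How did the reasoning go on from there? The forecaster reasoned that the electrons of the broken bond would stay on C9, and it reasoned that N5 would become an ammonium centre. A product with separated charges and nothing to spread out the negative charge should lie high above the neutral reactant. The forecaster judged that the hydroxyl group on C2 would do little for a bridging carbon, and it thought that the methyl group on C9 would work against the developing negative charge. In the forecaster's view the lone pair on nitrogen would pull C2 across without being especially nucleophilic. From all this the forecaster expected a very high barrier and a late transition state. It pictured C2 bridging the two ring atoms. The forming bond should then be only somewhat stretched beyond an ordinary single bond of its kind, while the breaking bond should be well elongated.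

Now to the geometry that the calculation gives. The bond to be broken starts as C9-C2 at 1.53 Å at the reactant end of the path, and the new bond ends as C2-N5 at 1.47 Å at the product end of the path. Where does the saddle point lie between these? The calculation gives 1.85 Å for C2-N5 and 2.14 Å for C9-C2 at the transition state. On the shape of the path, along the path the bonds change in one stage.

How far have the bonds changed there? You need a convention for that: charges are IAO charges and bond orders are Wiberg bond orders in the IAO basis, at B3LYP-D3(BJ)/def2-SVP. By that measure C2-N5 has made 52% of its change in bond order at the transition state, and C9-C2 has made 66% of its change in bond order. Averaged, the two forming and breaking bonds have made 59% of their change in bond order on average, and the calculation also gives a synchronicity of 0.88 at the transition state. What about the charge on the carbon that is left? The calculation puts 0.11 e on C9 at the reactant end of the path and -0.17 e on C9 at the transition state.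

Then the energies, and again a convention comes in: the level is M06-2X/def2-TZVP//B3LYP-D3(BJ)/def2-SVP in the gas phase and the energies are given in electronic energy, unless something else is named; a barrier is counted from the minimum at the reactant end of the path. For the product, the calculation gives a reaction energy of 58.2 kcal/mol in electronic energy between the minima at the two ends of the path at M06-2X/def2-TZVP//B3LYP-D3(BJ)/def2-SVP in the gas phase. How high is the climb? The calculation gives a barrier of 107.8 kcal/mol in electronic energy above the minimum at the reactant end of the path at M06-2X/def2-TZVP//B3LYP-D3(BJ)/def2-SVP in the gas phase. Does the choice of functional matter here? You can judge for yourself: on this one geometry the barrier in electronic energy above the minimum at the reactant end of the path in the gas phase comes to 105.8 kcal/mol at B3LYP-D3(BJ)/def2-SVP, 105.8 kcal/mol at ωB97M-V/def2-TZVP and 107.8 kcal/mol at M06-2X/def2-TZVP.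

Now take the guesses one at a time. On the forming bond, the blind forecast of 1.75 Å for C2-N5 at the transition state came out 0.10 Å too short, which counts as a hit. On the breaking bond, the forecast of 2.15 Å for C9-C2 came out 0.01 Å too long, which counts as a hit. On the place of the saddle point along the path, the blind forecast that the transition state would be late does not hold: this is a central transition state. On the height, the blind forecast of 62.0 kcal/mol for the barrier in electronic energy above the minimum at the reactant end of the path at M06-2X/def2-TZVP//B3LYP-D3(BJ)/def2-SVP in the gas phase came out 45.8 kcal/mol too low.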